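`CCC[CH2:8][OH:9].C[C@@H](Br)[CH:3]=[O:5]>>CCC[CH:8]=[O:9].C[C@@H](Br)[CH2:3][OH:5]`

`CCC[CH2:8][OH:9].C[C@H](F)[CH:3]=[O:5]>>CCC[CH:8]=[O:9].C[C@H](F)[CH2:3][OH:5]`

The two reactions shown share their class: either one, taken from left to right as drawn, is an uncatalysed transfer of two hydrogens from an alcohol to a carbonyl group.

The bromo member carries a bromine atom where the fluoro member carries a fluorine atom. The left-hand side of each reaction holds two molecules: a straight-chain alcohol of four carbons, whose end carbon C8 bears O9 and H8, with H9 on O9, and a halogen-bearing aldehyde of three carbons, whose carbonyl group joins C3 to O5. The right-hand side also holds two molecules: an aldehyde of four carbons, with its carbonyl group between C8 and O9, and a halogen-bearing primary alcohol of three carbons, with the former H8 on C3 and the former H9 on O5. The same bonds change in both members. The right-hand side has H8-C3 and H9-O5, which are absent on the left-hand side. H8-C8 and O9-H9 are gone from the right-hand side. C8-O9 rises to a double bond, and C3-O5 drops to a single bond. The halogen sits on no atom whose bonds change. On each side it stands on the carbon next to C3, in the molecule that does not contain C8.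

The four numbers rest on the structures optimised in the gas phase; only the medium changes; the reaction energies stay electronic and at B3LYP-D3(BJ)/def2-SVP; either member's reaction energy is a difference between the separate, relaxed molecules of the two sides: right-hand side less left-hand side; reaction energies are ranked with their signs, the more negative being the lower, and not ranked at 1.0 kcal/mol or less apart.

For the reaction energy in the gas phase the calculation returns -4.5 kcal/mol for the bromo member and -5.5 kcal/mol for the fluoro member: too close to call, the difference being 1.0 kcal/mol.

Taken in a conductor-like polarizable continuum model of toluene, the reaction energy is -4.4 kcal/mol in the bromo member's case and -5.6 kcal/mol in the fluoro member's: a difference of 1.2 kcal/mol, and the fluoro member lies lower.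

On paper, the fluoro member's reaction forwards and the bromo member's backwards add up to an exchange, whose energy is the fluoro member's reaction energy less the bromo member's.

The shifts from the gas phase to the conductor-like model of toluene are +0.1 kcal/mol (the bromo member) and -0.1 kcal/mol (the fluoro member); the difference reads -1.0 kcal/mol in the gas phase and -1.2 kcal/mol in the conductor-like model of toluene and so changes by 0.2 kcal/mol.

The count for this class covers 242 pairs built from 215 reactions: by size, reaction energies shift by 0.5 kcal/mol in the median and differences change by 0.3 kcal/mol; eight in ten differences change by no more than 0.6 kcal/mol; of 153 pairs with a lower member in the gas phase, that member is still the lower in the conductor-like model of toluene in 146, the other one in none, and the call is too close in 7; the pairs counted for the class include this pair.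

In the case of one more pair from this class, no correction is applied: the difference in the gas phase is taken over in the conductor-like model of toluene, and eight times out of ten that misses by 0.6 kcal/mol or less; of the 153 ranked pairs the ranking survives in 146; for a single reaction energy the median shift is 0.5 kcal/mol: above a difference's 0.3 kcal/mol, yet under twice that; whether the continuum model is right in itself, these counts do not say.

Held against that rule, this pair's difference changes by 0.2 kcal/mol, within the rule's 0.6 kcal/mol; no ranking can be given in the gas phase; in the conductor-like model of toluene the fluoro member is the lower.

How often such an estimate holds was counted on some computed cases of the class; for further cases it may hold less often.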